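The bonds to be made and broken stand in the drawn reaction `Cc1ccc([S@H+:2][SiH2-:8])cc1>>Cc1ccc([S:2][SiH3:8])cc1`: Si8-H2 forms and S2-H2 breaks. The step drawn here, read from left to right, is a shift of a hydrogen from sulfur to silicon in the Lewis adduct of a silylene with a single thiol molecule, the second half of the insertion into the S-H bond, computed in the gas phase. In the reactant, S2 carries the para-tolyl ring, H2 and Si8, with a formal positive charge on S2 and a formal negative charge on Si8, which also bears two hydrogens of its own. In the product both formal charges are gone, S2 keeps the ring and its link to Si8, and Si8 carries three hydrogens. The hydrogen H2 thus travels between two neighbouring atoms.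

Three questions stand open. How high is the saddle point between these two structures? How does that figure move from one kind of energy to the next? From which point on the path is it counted?

For all that comes, the level is ωB97M-V/def2-TZVP//B3LYP-D3(BJ)/def2-SVP in the gas phase, the energies are given in electronic energy and a barrier is counted from the reactant at its lowest located minimum, unless something else is named. On that footing the calculation finds an 18.1 kcal/mol barrier at ωB97M-V/def2-TZVP//B3LYP-D3(BJ)/def2-SVP in the gas phase, in electronic energy, above the reactant at its lowest located minimum. Bringing in the zero-point energy gives a 15.7 kcal/mol barrier at ωB97M-V/def2-TZVP//B3LYP-D3(BJ)/def2-SVP in the gas phase, in electronic energy with zero-point energy, above the reactant at its lowest located minimum. Enthalpy is the next kind of energy, and for it the saddle point stands at a 15.6 kcal/mol barrier at ωB97M-V/def2-TZVP//B3LYP-D3(BJ)/def2-SVP in the gas phase, in enthalpy, above the reactant at its lowest located minimum. The free energy of activation is the free-energy difference between the transition state and the reactant, the quantity that governs the rate of a step. The harmonic treatment of the modes yields a 16.0 kcal/mol barrier at ωB97M-V/def2-TZVP//B3LYP-D3(BJ)/def2-SVP in the gas phase, in free energy (harmonic, 1 atm), above the reactant at its lowest located minimum. Changing the standard state gives a 16.0 kcal/mol barrier at ωB97M-V/def2-TZVP//B3LYP-D3(BJ)/def2-SVP in the gas phase, in free energy (harmonic, 1 M), above the reactant at its lowest located minimum. The treatment of the low modes is the next choice, and it yields a 15.9 kcal/mol barrier at ωB97M-V/def2-TZVP//B3LYP-D3(BJ)/def2-SVP in the gas phase, in free energy (low modes after Grimme, 1 atm), above the reactant at its lowest located minimum. With the other standard state, the climb comes to a 15.9 kcal/mol barrier at ωB97M-V/def2-TZVP//B3LYP-D3(BJ)/def2-SVP in the gas phase, in free energy (low modes after Grimme, 1 M), above the reactant at its lowest located minimum.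

All of these figures start from the reactant at its lowest located minimum. The path also has a minimum at its reactant end, and a count can start there. From that minimum the calculation gives a 17.3 kcal/mol barrier at ωB97M-V/def2-TZVP//B3LYP-D3(BJ)/def2-SVP in the gas phase, in electronic energy, above the minimum at the reactant end of the path.

The path ends in the product `Cc1ccc(S[SiH3])cc1`. The step shows a -46.2 kcal/mol reaction energy at B3LYP-D3(BJ)/def2-SVP in the gas phase, in electronic energy, between the minima at the two ends of the path. The step has a -47.6 kcal/mol reaction energy at ωB97M-V/def2-TZVP//B3LYP-D3(BJ)/def2-SVP in the gas phase, in electronic energy, between the minima at the two ends of the path.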